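`[H]/[N:6]=[N:5]/[C:4](C)(N)[NH2:2]`

Let us start with the bonds. N2-N5 forms and C4-N2 breaks, and both belong to the same step. We draw the starting material as `[H]/[N:6]=[N:5]/[C:4](C)(N)[NH2:2]`. C4 carries a methyl group, two amino groups and the diazene nitrogen N5, and N5 is doubly bonded to N6, which bears a hydrogen. N2 is the nitrogen of one of the two amino groups. In the product, `C[C:4](=[NH2+])[N:5]([NH-:6])[NH2:2]`, that amino group sits on N5, so it has moved from the carbon to the neighbouring nitrogen. The other amino group stays on C4 and is drawn there as an iminium with a positive formal charge, while N6 is drawn with a negative formal charge. In the drawings N5-N6 drops to a single bond.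

At the saddle point N2, C4 and N5 form a three-membered ring. N6 lies outside that ring, and so does a bond that changes.

Now we need energies, and a convention for them: unless something else is named, an energy here is an electronic energy at B3LYP-D3(BJ)/def2-SVP in the gas phase, and a barrier is counted from the minimum at the reactant end of the path. The saddle point and the minima on both sides were optimised at that level, and every other level we put on the board is a single point on those structures.

What do we want to know? How high is the climb for this shift of an amino group? What does each of the other levels make of the same saddle point? And by how much does each differ from the geometry's own level?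

We take the barriers one after another. The level of the geometries itself yields a barrier of 53.6 kcal/mol in electronic energy above the minimum at the reactant end of the path at B3LYP-D3(BJ)/def2-SVP in the gas phase. Next on the board comes a barrier of 53.7 kcal/mol in electronic energy above the minimum at the reactant end of the path at B3LYP/def2-SVP//B3LYP-D3(BJ)/def2-SVP in the gas phase. Then we write down a barrier of 63.2 kcal/mol in electronic energy above the minimum at the reactant end of the path at M06-2X/def2-TZVP//B3LYP-D3(BJ)/def2-SVP in the gas phase. The fourth entry is a barrier of 62.6 kcal/mol in electronic energy above the minimum at the reactant end of the path at ωB97M-V/def2-TZVP//B3LYP-D3(BJ)/def2-SVP in the gas phase.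

The reaction energies get their own corner of the board. For the optimised minima the calculation finds a reaction energy of 28.6 kcal/mol in electronic energy between the minima at the two ends of the path at B3LYP-D3(BJ)/def2-SVP in the gas phase. Beside it stands a reaction energy of 28.1 kcal/mol in electronic energy between the minima at the two ends of the path at B3LYP/def2-SVP//B3LYP-D3(BJ)/def2-SVP in the gas phase. Below that we have a reaction energy of 32.6 kcal/mol in electronic energy between the minima at the two ends of the path at M06-2X/def2-TZVP//B3LYP-D3(BJ)/def2-SVP in the gas phase. The remaining entry is a reaction energy of 34.1 kcal/mol in electronic energy between the minima at the two ends of the path at ωB97M-V/def2-TZVP//B3LYP-D3(BJ)/def2-SVP in the gas phase.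

Now the shifts of the barrier against the geometry's own level, in the same order. In electronic energy in the gas phase, the change from B3LYP-D3(BJ)/def2-SVP to B3LYP/def2-SVP//B3LYP-D3(BJ)/def2-SVP moves the barrier, counted from the minimum at the reactant end of the path, by 0.0 kcal/mol, which counts as about the same. In electronic energy in the gas phase, the change from B3LYP-D3(BJ)/def2-SVP to M06-2X/def2-TZVP//B3LYP-D3(BJ)/def2-SVP raises the barrier, counted from the minimum at the reactant end of the path, by 9.6 kcal/mol. In electronic energy in the gas phase, the change from B3LYP-D3(BJ)/def2-SVP to ωB97M-V/def2-TZVP//B3LYP-D3(BJ)/def2-SVP raises the barrier, counted from the minimum at the reactant end of the path, by 8.9 kcal/mol.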